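What has to be made and broken in `C[O:4][C@@H:3](N)/[N:8]=[CH:5]\C>>C[O:4][C@H:5](C)/[N:8]=[CH:3]\N`, and what becomes of its barrier between two kinds of calculation?

C5-O4 is the bond to be made and C3-O4 is the bond to be broken. The steps of its class are taken from two public data sets and computed anew: those in which the same pattern of bonds between the same elements forms, breaks and changes in order.

Let us read the reactant slowly, atom by atom. It is an open-chain imine. The double bond joins N8 to C5, and C5 carries one hydrogen and a methyl group. On the other side of the nitrogen stands C3, a saturated carbon joined by single bonds to N8, to O4, to an amino group and to one hydrogen. Those four partners all differ, and C3 is drawn as a stereocentre. O4 carries a methyl group, so the oxygen and its methyl make up a methoxy group on C3. N8 bears no hydrogen and links the two carbons, which places C3 and C5 one nitrogen apart.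

In this step the methoxy group leaves C3 and arrives on C5, across N8. O4 keeps its methyl group throughout, the amino group stays on C3, and the methyl group stays on C5. In the same step C5-N8 drops to a single bond and C3-N8 rises to a double bond. At the saddle point the reacting atoms C3, O4, C5 and N8 form a ring of four atoms.

The product is an amidine. New in it are C5-O4 and the double bond C3-N8: C3 bears a hydrogen and the amino group, and C5 is now a saturated stereocentre with the methoxy group, the methyl group and a hydrogen.

The geometries come from B3LYP-D3(BJ)/def2-SVP; the barriers, electronic energies in the gas phase, count from the minimum at the reactant end of the path. -0.8 kcal/mol: by so much this step's barrier moves from B3LYP/def2-SVP, 52.2 kcal/mol, to B3LYP-D3(BJ)/def2-SVP, 51.4 kcal/mol. Of its class 72 steps are computed alike: for them that move has a median of -0.7 kcal/mol, and eight of ten lie between -1.3 kcal/mol and -0.2 kcal/mol: this step lies inside that span. A next step of this class computed alike: its barrier at B3LYP/def2-SVP plus the class's median, give or take 0.6 kcal/mol, is what to expect at B3LYP-D3(BJ)/def2-SVP: it held in eight of ten or more of these steps. This step's own sum, 51.5 kcal/mol, misses its barrier at B3LYP-D3(BJ)/def2-SVP by 0.1 kcal/mol: within the allowance; without the median added the miss is 0.8 kcal/mol; this step is itself among the 72 steps counted.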